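`Br[c:8]1[cH:9][cH:6]o[cH:1]1.c1csc([CH:7]=[O:3])c1>>Br[C:8]1=[CH:9][C@@H:6]2O[C@H:1]1[C@H:7](c1cccs1)[O:3]2`

`CO[c:8]1[cH:9][cH:6]o[cH:1]1.c1csc([CH:7]=[O:3])c1>>CO[C:8]1=[CH:9][C@H:6]2O[C@@H:1]1[C@@H:7](c1cccs1)[O:3]2`

The pair shown is made of two reactions of a single class: from left to right as drawn, a hetero-Diels-Alder reaction of a diene with a heterodienophile each time.

Common to the bromo member and the methoxy member is the left-hand aldehyde, with its carbonyl between C7 and O3 and a thiophene ring on C7. Common to both as well is a furan ring on the left-hand side, whose carbons run C1, C8, C9, C6 and whose ring oxygen joins C6 back to C1. Each left-hand side holds these two molecules; each right-hand side holds one bridged bicyclic molecule. In it, C1 and C6 are bridgeheads, linked through the furan oxygen, through C8 and C9, and through C7 and O3. The right-hand side has two new bonds, C1-C7 and C6-O3. C7-O3 drops to a single bond, as do C1-C8 and C9-C6, and C8-C9 rises to a double bond. The one group that changes is the substituent on C8: bromine in the bromo member, a methoxy group attached through its oxygen in the methoxy member. On the left-hand side it stands on a furan carbon, on the right-hand side on a doubly bonded carbon of the bridge. On both sides it sits on C8, an atom of C1-C8 and C8-C9, and C8 is next to C1, where C1-C7 forms.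

Only the level changes; the reaction energies stay electronic and in the gas phase; the structures of reactants and products were optimised once, at B3LYP-D3(BJ)/def2-SVP, and both levels use them; which member has the lower, that is the more negative, reaction energy is said only for differences above 1.0 kcal/mol; either member's reaction energy is a difference between the separate, relaxed molecules of the two sides: right-hand side less left-hand side.

The bromo member's reaction energy at B3LYP-D3(BJ)/def2-SVP amounts to 7.8 kcal/mol, the methoxy member's to 3.5 kcal/mol; the difference comes to 4.3 kcal/mol, and the lower value belongs to the methoxy member.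

At B3LYP-D3(BJ)/def2-TZVP the bromo member shows a reaction energy of 12.2 kcal/mol, the methoxy member one of 8.3 kcal/mol; the two differ by 3.9 kcal/mol, with the methoxy member the lower.

Subtracting the bromo member's reaction energy from the methoxy member's gives the energy of a formal exchange: the methoxy member's reaction forwards, the bromo member's backwards.

The bromo member's reaction energy shifts by +4.4 kcal/mol between B3LYP-D3(BJ)/def2-SVP and B3LYP-D3(BJ)/def2-TZVP; the methoxy member's shifts by +4.8 kcal/mol; the difference between the two changes by 0.4 kcal/mol, from -4.3 kcal/mol to -3.9 kcal/mol.

From 530 reactions of this class 527 pairs were formed and counted: a pair's difference changes by a median of 0.4 kcal/mol, against 6.7 kcal/mol for a reaction energy alone, both as sizes; in eight pairs out of ten the change is 1.0 kcal/mol or less; of 381 pairs with a lower member at B3LYP-D3(BJ)/def2-SVP, that member is still the lower at B3LYP-D3(BJ)/def2-TZVP in 360, the other one in 2, and the call is too close in 19; this pair is part of that count.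

Given a further pair from this class, estimate the difference at B3LYP-D3(BJ)/def2-TZVP by the one at B3LYP-D3(BJ)/def2-SVP; eight times out of ten the two lie within 1.0 kcal/mol; in 360 of the 381 ranked pairs the lower member stays the same; for a single reaction energy the median shift is 6.7 kcal/mol, two times the difference's 0.4 kcal/mol or more; the 1.0 kcal/mol reflects how the differences scatter, not how accurate either level is.

The rule, applied to this pair, misses by 0.4 kcal/mol, within the 1.0 kcal/mol allowed; the methoxy member stays the lower member, at B3LYP-D3(BJ)/def2-SVP and at B3LYP-D3(BJ)/def2-TZVP.

How often such an estimate holds was counted on some computed cases of the class; for further cases it may hold less often.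

B3LYP-D3(BJ)/def2-TZVP puts the reaction energies too high: on the same geometries ωB97M-V/def2-TZVP gives +2.8 kcal/mol for the bromo member and -1.8 kcal/mol for the methoxy member.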